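`CS/[CH:9]=[CH:7]/[CH:4]=[CH2:8].C/[CH:3]=[CH:5]/C#N`

A ring of six reacting atoms carries every bond change in this series: C9, C7, C4 and C8 of the diene, with C3 and C5 of `C/[CH:3]=[CH:5]/C#N`, the second reactant in all five members. In that reactant C3 bears a methyl group and C5 a cyano group. Two bonds form, C8-C5 and C9-C3. In the same step C4-C7 rises to a double bond, C8-C4 drops to a single bond, C7-C9 drops to a single bond and C5-C3 drops to a single bond. For the methylthio member the labelled reaction is `CS/[CH:9]=[CH:7]/[CH:4]=[CH2:8].C/[CH:3]=[CH:5]/C#N>>CS[C@H:9]1[CH:7]=[CH:4][CH2:8][C@H:5](C#N)[C@H:3]1C`.

The members differ in the group on C9, one terminus of the diene, and that group stands directly on a reacting atom. The other terminus, C8, is a methylene end in every member. In the drawn product C9 carries its group next to C3 with the methyl group, and C8 is joined to C5 with the cyano group. The five dienes are `[CH2:8]=[CH:4]/[CH:7]=[CH:9]/SC` (methylthio), `[CH2:8]=[CH:4]/[CH:7]=[CH:9]/C#N` (cyano), `[CH2:8]=[CH:4]/[CH:7]=[CH:9]/OC(C)=O` (acetoxy), `[CH2:8]=[CH:4]/[CH:7]=[CH:9]/OC` (methoxy) and `[CH2:8]=[CH:4]/[CH:7]=[CH:9]/Cl` (chloro). Grouped by the atom bound to C9, acetoxy and methoxy attach through oxygen, methylthio through sulfur, cyano through carbon and chloro through chlorine.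

How high is the barrier in each member, and which other quantity changes from member to member? Unless something else is named, an energy here is an electronic energy at ωB97M-V/def2-TZVP on geometries from B3LYP-D3(BJ)/def2-SVP in the gas phase, and a barrier is counted from the separated molecules. Side by side, the barrier in electronic energy above the separated molecules at ωB97M-V/def2-TZVP//B3LYP-D3(BJ)/def2-SVP in the gas phase for the methylthio member, 19.9 kcal/mol, and that for the cyano member, 20.8 kcal/mol, are about the same. Within the pair bound through oxygen, the barrier in electronic energy above the separated molecules at ωB97M-V/def2-TZVP//B3LYP-D3(BJ)/def2-SVP in the gas phase for the acetoxy member, 19.9 kcal/mol, is lower than that for the methoxy member, 21.8 kcal/mol. The remaining diene faces a 20.2 kcal/mol barrier in electronic energy above the separated molecules at ωB97M-V/def2-TZVP//B3LYP-D3(BJ)/def2-SVP in the gas phase for the chloro member. Those five values span a range of 1.9 kcal/mol between the lowest and the highest value of the barrier in electronic energy above the separated molecules at ωB97M-V/def2-TZVP//B3LYP-D3(BJ)/def2-SVP in the gas phase in the series.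

How does the reaction energy run through the same members? In rising order of the reaction energy in electronic energy between the separate, relaxed molecules of the two sides at ωB97M-V/def2-TZVP//B3LYP-D3(BJ)/def2-SVP in the gas phase: the acetoxy member, -46.1 kcal/mol; the chloro member, -44.6 kcal/mol; the methylthio member, -42.6 kcal/mol, and the cyano member, -42.5 kcal/mol, about the same; the methoxy member, -40.9 kcal/mol.

How long are the two new bonds at the saddle point? For the groups bound through sulfur and carbon, C8-C5 at the transition state of the methylthio member, 2.27 Å, is longer than C9-C3, 2.19 Å, and C8-C5 at the transition state of the cyano member, 2.26 Å, is longer than C9-C3, 2.22 Å. Through oxygen, C9-C3 at the transition state of the acetoxy member, 2.17 Å, is shorter than C8-C5, 2.30 Å, and C8-C5 at the transition state of the methoxy member, 2.28 Å, is longer than C9-C3, 2.18 Å. For the group bound through chlorine, C9-C3 at the transition state of the chloro member, 2.16 Å, is shorter than C8-C5, 2.32 Å.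

How far has each new bond come? As the measure for that question, the bond orders are of Wiberg's kind, in the IAO basis, at B3LYP-D3(BJ)/def2-SVP. C8-C5 has made 36% of its change in bond order at the transition state of the methylthio member, and C9-C3 has made 39% of its change in bond order. At the transition state of the methylthio member, C9-C3 and C8-C5 are about equally far along. Turning to `[CH2:8]=[CH:4]/[CH:7]=[CH:9]/Cl`, C8-C5 has made 34% of its change in bond order at the transition state of the chloro member, and C9-C3 has made 40% of its change in bond order. For the place of the saddle point on the path, the transition state is early in all five members.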